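Look at `O=C(C(F)(F)F)[C@@H:1]1[CH2:2][C@@H:8]2[CH:7]=[CH:11][C@H:9]1[CH:4]=[CH:6]2>>O=C(C(F)(F)F)[CH:1]=[CH2:2].[cH:8]1[cH:7][cH:11][cH:9][cH:4][cH:6]1`: which bonds have to be made and broken? C8-C2 and C9-C1 break, and no pair of atoms that stands apart in the reactant becomes bonded. As drawn, from left to right, this step is a retro-Diels-Alder loss of an alkene from a bicyclooctadiene to an arene.

What is the reactant? It is a bicyclic molecule with two bridgehead carbons, C8 and C9, each bearing one hydrogen. Three bridges join them. One runs through C2 and C1 and is saturated; another runs through C7 and C11, with C7-C11 drawn double; a third runs through C6 and C4, with C4-C6 drawn double. What sits on the saturated bridge? C2 is a methylene carbon, and C1 carries one hydrogen and a carbonyl group, whose carbon bears a trifluoromethyl group.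

And what is new in the products? C1-C2 rises to a double bond, with C2 as a methylene end and C1 still bearing its hydrogen and its carbonyl group. The six carbons C8, C7, C11, C9, C4 and C6 now make up a benzene ring, each bearing one hydrogen.

Barriers from the reactant at its lowest located minimum, in electronic energy, in the gas phase, on geometries optimised at B3LYP-D3(BJ)/def2-SVP. This step's barrier is 19.3 kcal/mol at B3LYP/def2-SVP and 18.2 kcal/mol at B3LYP-D3(BJ)/def2-SVP: it moves by -1.1 kcal/mol. The class's own record, 124 steps computed alike: a median move of -1.1 kcal/mol, eight of ten from -1.5 kcal/mol to -0.8 kcal/mol: this step lies inside that span. For a next step of this class computed alike: add the class's median to the barrier at B3LYP/def2-SVP and allow for 0.4 kcal/mol: in eight of ten or more of these steps the sum lay that near the barrier at B3LYP-D3(BJ)/def2-SVP. This step's own barriers, 19.3 kcal/mol at B3LYP/def2-SVP and 18.2 kcal/mol at B3LYP-D3(BJ)/def2-SVP, differ by 1.1 kcal/mol; the class's median added gives a sum of 18.2 kcal/mol, 0.0 kcal/mol away: within the allowance. This step is itself among the 124 steps counted. This step's barrier is better taken from ωB97M-V/def2-TZVP, which on the same geometries gives 26.8 kcal/mol.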